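I start with what is drawn: `O=[C:7]=[CH:3]C(F)(F)F.C1C[CH:4]=[CH:2]O1>>O=[C:7]1[C@H:3](C(F)(F)F)[C@H:2]2OCC[C@@H:4]12`. One partner is a ketene that carries a trifluoromethyl group on its outer carbon. The other is a five-membered ring with one oxygen and one carbon-carbon double bond next to that oxygen. I read the product as a four-membered ketone ring joined to the oxygen ring along one shared bond. Two bonds form: C3-C2 is a new bond, and C7-C4 is a new bond. C3-C7 drops to a single bond. C4-C2 drops to a single bond. I note where the path begins: at the reactant end of the path the two partners lie side by side in one complex.

In the order reactant end of the path, transition state, product end, the bonds that change have these Wiberg orders (IAO basis, at B3LYP-D3(BJ)/def2-SVP): C3-C2 0.00, 0.21, 0.94; C7-C4 0.01, 0.75, 0.95; C3-C7 1.66, 1.36, 0.92; C4-C2 1.83, 1.15, 0.95.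

The two forming bonds share no atom. C3-C2 joins the ketene carbon bearing the trifluoromethyl group to the ring carbon bonded to oxygen. C7-C4 joins the carbonyl carbon to the other alkene carbon. For this pair, the synchronicity at the transition state is 0.44: it is counted only over the bonds that form or break (C3-C2 and C7-C4), not over those that only change their order, and 1 would mean that all of them have gone through the same share of their change in bond order. I turn to the motion across the saddle point, and the transition state has a single imaginary frequency of 96i cm-1; of the stretching of the two forming bonds in that mode C3-C2 makes up the largest share, 77%.

Atom by atom, the IAO charge, at B3LYP-D3(BJ)/def2-SVP, in e at the reactant end of the path, then at the transition state, then at the product end: C3 -0.42, -0.38, -0.25; C7 0.47, 0.32, 0.38; C4 -0.23, -0.19, -0.19; C2 0.04, 0.20, 0.09.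

C2 is the alkene carbon that sits directly beside the ring oxygen. It is one end of C3-C2, the bond named in the imaginary mode. In the calculation, C2 is more positive at the transition state than at either end of the path: by 0.16 e than at the reactant end, by 0.11 e than at the product end. C7 is the central carbon of the ketene, held between the carbonyl oxygen and C3. It is an end of C7-C4 and sits next to C3-C2. On this atom the computed charges show that among the labelled atoms C7 has become more negative by 0.15 e on the way to the transition state, more than any other.

What remains is the height of the saddle point for closing the four-membered ring through C3-C2 and C7-C4. The calculation gives a barrier of 15.1 kcal/mol in electronic energy above the separated molecules at ωB97M-V/def2-TZVP//B3LYP-D3(BJ)/def2-SVP in the gas phase.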